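The drawing, for my own later use: `OCC[C@@H]1CC=C[C@@H]1[OH:6].CN(C)c1cc[n+:8]([C:9](C)=O)cc1.CC(C)C(=O)[O-:1]>>C[C:9](=O)[O:6][C@H]1C=CC[C@H]1CCO.CC(C)C(=O)[OH:1].CN(C)c1cc[n:8]cc1`. The substrate `OCC[C@@H]1CC=C[C@@H]1[OH:6]` is a five-membered carbon ring with one ring double bond. Its ring carries a hydroxyl group, O6 with H6, and the neighbouring ring carbon bears a two-carbon chain ending in a second hydroxyl group. The acetyl dimethylaminopyridinium `C[C:9](=O)[n+:8]1ccc(N(C)C)cc1` has its acetyl carbon C9 on the ring nitrogen N8, which bears the positive charge, and a dimethylamino group stands opposite N8 on the ring. The isobutyrate `CC(C)C(=O)[O-:1]` bears the negative charge on O1. Reading across the arrow, O6-C9 forms and H6-O1 forms, while C9-N8 breaks and O6-H6 breaks. The right side holds the acetyl group on O6, a neutral acid with the former H6 on O1, and a neutral pyridine. The change drawn is an acyl transfer from an acyl pyridinium ion to an alcohol, with a carboxylate taking the proton.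

Now the blind forecast, before any number. The forecaster had the drawings, the changing bonds, the method and what was asked, and no number. The forecaster pictured a tightly bound ion pair on the reactant side. It reasoned that this contact should keep the barrier from vanishing. The forecaster argued that a very strong electrophile, a good leaving group and a strong carboxylate base in the gas phase should push the other way. On the proton, the forecaster reasoned that a carboxylate in the gas phase should pull hard on the hydroxyl hydrogen, so H6 would sit largely on O1 at the saddle. The forecaster judged C9-N8 to be weak in the reactant. It expected that bond to be clearly stretched at the saddle point, with C9 becoming tetrahedral and the pyridine not yet gone.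

Both geometries and energies come from OrbMol v2, a neural network potential. The potential imitates ωB97M-V with def2-TZVPD. A small network trained on related steps at the potential's target DFT level corrected each electronic energy. The measure is gas-phase electronic energy, from the minimum at the start of the path; at the reactant end the molecules lie together as a single complex.

How high is the step? Computed, it shows a barrier of 10.3 kcal/mol. The blind forecast of 10.0 kcal/mol for the barrier ended up 0.3 kcal/mol too low. For the overall change, the computation gives a -17.2 kcal/mol reaction energy from start to end of the path, the products lying together as one complex. One arrangement and conformer of the partners was followed, and a lower one is not ruled out.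

On to the proton. The hydroxyl group of the reactant has O6-H6 of length 1.00 Å at the reactant end. The optimised saddle point has O6-H6 at 1.32 Å. At O1, the same structure shows an H6-O1 separation of 1.12 Å at the saddle. On that distance, the guess of 1.12 Å for H6-O1 came out right to the printed digit. The acid on the product side has H6-O1 at 0.97 Å at the path's product end.

Next, the new link to the acetyl carbon. The saddle point holds an O6-C9 distance of 2.03 Å at the transition state, and the product holds an O6-C9 distance of 1.36 Å at the path's end.

Bond orders give a second view of the same structure. The bond orders are Wiberg's, from GFN2-xTB. For the two bonds at O6, the transition state has O6-C9 with a bond order of 0.28 in the transition state and O6-H6 with a bond order of 0.28. The other two bonds show H6-O1 with a bond order of 0.55 and C9-N8 with a bond order of 0.86.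

That leaves the bond between the acetyl carbon and the ring nitrogen. The reactant has C9-N8 at 1.45 Å at the reactant end. The transition state has C9-N8 at 1.50 Å at the saddle, and the guess of 1.85 Å for C9-N8 turned out 0.35 Å too long. Zero-point energy is left out of the electronic energies, and a hydrogen moves in this step. The path ends with the pyridine off the carbon, and a shallow adduct in between cannot be ruled out at the reference level.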